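`CC1N[CH:5](C)[CH2:4][N:3]=[CH:2]1`

Three bonds have to change as drawn: C5-C4 breaks, C4-H4 breaks, and C5-H4 forms. The starting material is the six-membered ring `CC1N[CH:5](C)[CH2:4][N:3]=[CH:2]1`, in which C4 is a methylene carbon between the imine nitrogen N3 and the methyl-bearing carbon C5. H4 moves from C4 to its neighbour C5 while the bond between these two carbons is given up, so the ring opens. The open chain is `CC(N[CH2:5]C)[CH:2]=[N+:3]=[CH-:4]`: C5 has become the methylene carbon of an ethyl group on the amine nitrogen, and C4 is left as a terminal carbon with one hydrogen, drawn with a negative charge beside a positively charged N3. At the saddle point the reacting atoms H4, C4 and C5 form a ring of three atoms.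

The saddle point and the minima on both sides of it were optimised at B3LYP-D3(BJ)/def2-SVP, and the two other levels are single points on those geometries. What does it cost to pull a ring carbon-carbon bond apart and hand over a hydrogen in the same step? And how much does that figure move when the level is changed?

For the energies, barriers are counted from the minimum at the reactant end of the path; unless something else is named they are given in electronic energy, in the gas phase, at B3LYP-D3(BJ)/def2-SVP. For the climb out of the ring the calculation gives a 72.9 kcal/mol barrier in electronic energy above the minimum at the reactant end of the path at B3LYP-D3(BJ)/def2-SVP in the gas phase. For the open chain against the ring it gives a 45.3 kcal/mol reaction energy in electronic energy between the minima at the two ends of the path at B3LYP-D3(BJ)/def2-SVP in the gas phase.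

Now the same structures at the next level. Here the calculation gives an 81.3 kcal/mol barrier in electronic energy above the minimum at the reactant end of the path at M06-2X/def2-TZVP//B3LYP-D3(BJ)/def2-SVP in the gas phase. Against the geometry's own level, going from B3LYP-D3(BJ)/def2-SVP to M06-2X/def2-TZVP//B3LYP-D3(BJ)/def2-SVP, in electronic energy in the gas phase, raises the barrier, counted from the minimum at the reactant end of the path, by 8.4 kcal/mol. For the ring opening as a whole the calculation gives a 48.9 kcal/mol reaction energy in electronic energy between the minima at the two ends of the path at M06-2X/def2-TZVP//B3LYP-D3(BJ)/def2-SVP in the gas phase.

The third level comes next. For the climb the calculation gives an 82.8 kcal/mol barrier in electronic energy above the minimum at the reactant end of the path at ωB97M-V/def2-TZVP//B3LYP-D3(BJ)/def2-SVP in the gas phase, and for the ring opening it gives a 51.3 kcal/mol reaction energy in electronic energy between the minima at the two ends of the path at ωB97M-V/def2-TZVP//B3LYP-D3(BJ)/def2-SVP in the gas phase. Set against the level of the geometry, going from B3LYP-D3(BJ)/def2-SVP to ωB97M-V/def2-TZVP//B3LYP-D3(BJ)/def2-SVP, in electronic energy in the gas phase, raises the barrier, counted from the minimum at the reactant end of the path, by 9.9 kcal/mol.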